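How high is the barrier this ring has to climb? We put the molecule on the board: `C(c1noc(c1)C1CC1)([N:2](C1CCCC1)[C@H:6]1[C@@H:5]([CH2:4][CH2:8][CH2:1][CH2:3]1)[CH3:7])=O`. The neural network potential OrbMol v2 produced both geometries and energies. We read the moving part as the ring C5-C4-C8-C1-C3-C6, carbon all the way round. The motion is a cyclohexane ring leaving its chair. C5 carries the methyl group C7, and its neighbour C6 carries N2, the amide nitrogen. C4, C8, C1 and C3 carry only hydrogens. N2 also holds a cyclopentyl group and the carbonyl that leads to an isoxazole with a cyclopropyl group on it. The drawing leaves our questions open. Which way do C7 and N2 point from the ring at the start? What shape does the ring reach at the end, and how far does its puckering go along the way? C7 on C5 is equatorial and N2 on C6 is equatorial in the starting chair. A chair stands at the start and a boat-like form at the end. The ring's puckering amplitude goes from 0.57 Å in the chair to 0.58 Å in the transition state and to 0.77 Å in the boat-like form. Energies are gas-phase electronic energy, measured from the starting minimum. We climb to a saddle point 10.4 kcal/mol above the start. The barrier rests on one starting conformer. The end lies 5.9 kcal/mol above the start. The potential imitates ωB97M-V with def2-TZVPD. That leaves 4.5 kcal/mol for the reverse step. Other ways out of this chair, and the other chair, were not computed.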